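Take the step as drawn: `C/[CH:4]=[N+:6](/C)[O-:2].C[C:9](CO)=[CH2:7]>>C[C@H:4]1[N:6](C)[O:2][CH2:7][C@:9]1(C)CO`. What sits on the reacting atoms? C4 carries a methyl group and one hydrogen. Its neighbour N6 carries a methyl group and O2, with a formal positive charge on N6 and a formal negative charge on O2. Now look at the alkene. C9 carries a methyl group and a hydroxymethyl group, and C7 is a methylene end.

Which bonds must form? You can read two off the product: C4-C9 forms and O2-C7 forms. C4-N6 drops to a single bond, and so does C9-C7. The product is a five-membered ring made of C4, N6, O2, C7 and C9, and it carries the methyl group on C4, the methyl group on N6, and both the methyl and hydroxymethyl groups on C9.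

The step drawn here, read from left to right, is a 1,3-dipolar cycloaddition of a nitrone to an alkene.

Where was the saddle point found? It and the minima on both sides were optimised at B3LYP-D3(BJ)/def2-SVP, and every other level you will meet here is a single point on those geometries. At the saddle point the reacting atoms form a ring of five atoms, and the shape is exo.

So two questions are open. How high is the barrier, and how far does that number differ from level to level?

One convention comes before any energy: unless something else is named, barriers are counted from the separated molecules and given in electronic energy, in the gas phase, at B3LYP-D3(BJ)/def2-SVP. For this step the calculation gives a barrier of 13.8 kcal/mol in electronic energy above the separated molecules at B3LYP-D3(BJ)/def2-SVP in the gas phase. Beside it stands a -26.9 kcal/mol reaction energy in electronic energy between the separate, relaxed molecules of the two sides at B3LYP-D3(BJ)/def2-SVP in the gas phase.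

What comes of a change of functional on the same basis set? On the same geometries you get a barrier of 16.2 kcal/mol in electronic energy above the separated molecules at ωB97X-D/def2-SVP//B3LYP-D3(BJ)/def2-SVP in the gas phase. The two sides of the reaction are separated by a -33.6 kcal/mol reaction energy in electronic energy between the separate, relaxed molecules of the two sides at ωB97X-D/def2-SVP//B3LYP-D3(BJ)/def2-SVP in the gas phase. How large is the shift? Set against B3LYP-D3(BJ)/def2-SVP, ωB97X-D/def2-SVP//B3LYP-D3(BJ)/def2-SVP raises the barrier, counted from the separated molecules, by 2.4 kcal/mol; both barriers are in electronic energy in the gas phase.

And with a new functional and a new basis set at once? The saddle point now stands at a barrier of 19.9 kcal/mol in electronic energy above the separated molecules at ωB97M-V/def2-TZVP//B3LYP-D3(BJ)/def2-SVP in the gas phase. For the two sides you get a -30.6 kcal/mol reaction energy in electronic energy between the separate, relaxed molecules of the two sides at ωB97M-V/def2-TZVP//B3LYP-D3(BJ)/def2-SVP in the gas phase. And the shift for this last level? Set against B3LYP-D3(BJ)/def2-SVP, ωB97M-V/def2-TZVP//B3LYP-D3(BJ)/def2-SVP raises the barrier, counted from the separated molecules, by 6.1 kcal/mol; both barriers are in electronic energy in the gas phase.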